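Student: What happens, bond by bond, in `CC(C)(C1CC1)[C:5]#[CH:1].C[B:8](C)[Cl:7]>>CC(C)(C1CC1)/[C:5](=[CH:1]/[Cl:7])[B:8](C)C`?

Tutor: Start with the bonds. Two form, C5-B8 and C1-Cl7, and one breaks, B8-Cl7. C5-C1 is drawn triple on the left and double on the right. As drawn, from left to right, this step is a haloboration of an alkyne, boron and the halogen adding to one side over four centres. Partner A is `[CH:1]#[C:5]C(C)(C)C1CC1`, which bears C1 and C5, and partner B is `C[B:8](C)[Cl:7]`, which bears Cl7 and B8. C1 bears one hydrogen. C5 is joined to a carbon that carries two methyl groups and a cyclopropyl ring. B8 bears two methyl groups besides Cl7.

Now the questions. How far has each bond come at the saddle point? Which of the two new bonds has come further? Where does charge move, and which pairing of frontier orbitals lies closer? How high is the climb, and where does the step end?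

Take the geometry. Boron and chlorine start at a B8-Cl7 distance of 1.79 Å at the reactant end of the path. The optimised transition state has lengths of 1.76 Å for C5-B8 and 2.41 Å for C1-Cl7 and 2.02 Å for B8-Cl7 at the transition state. Charges are IAO charges and bond orders are Wiberg bond orders in the IAO basis, at B3LYP-D3(BJ)/def2-SVP. On that measure, C5-B8 has covered 61% of the way to its product bond order at the transition state, and C1-Cl7 has covered 25% of the way to its product bond order. B8-Cl7 has covered 41% of the way to its product bond order. At the transition state, C5-B8 is further along than C1-Cl7. On average the three forming and breaking bonds stand at 42% of their change in bond order at the transition state, and the saddle point is central. Along the path the bonds change in one stage.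

Next, the charge. Cl7 carries -0.12 e on Cl7 at the reactant end of the path and -0.24 e on Cl7 at the transition state. C1 carries -0.25 e on C1 at the reactant end of the path and -0.03 e on C1 at the transition state. Compare the two pairings of frontier orbitals: the gap from the HOMO of partner B to the LUMO of partner A at B3LYP-D3(BJ)/def2-SVP, 9.0 eV, is larger than the gap from the HOMO of partner A to the LUMO of partner B at B3LYP-D3(BJ)/def2-SVP, 6.6 eV.

That leaves the energies. Energies are given in electronic energy at PBE0-D3(BJ)/def2-TZVP//B3LYP-D3(BJ)/def2-SVP in the gas phase and a barrier is counted from the separated molecules, unless something else is named. The calculation gives a barrier of 17.8 kcal/mol in electronic energy above the separated molecules at PBE0-D3(BJ)/def2-TZVP//B3LYP-D3(BJ)/def2-SVP in the gas phase. What does it cost to bend each partner into shape? The electronic distortion energy of partner A at B3LYP-D3(BJ)/def2-SVP in the gas phase, 17.3 kcal/mol, is smaller than that of partner B, 29.4 kcal/mol. The 17.3 kcal/mol of electronic energy to distort partner A, the 29.4 kcal/mol of electronic energy to distort partner B and the electronic interaction energy of -28.4 kcal/mol between them add up to the barrier of 18.3 kcal/mol in electronic energy above the separated molecules at B3LYP-D3(BJ)/def2-SVP in the gas phase. The step ends with a reaction energy that comes to -10.9 kcal/mol in electronic energy between the separate, relaxed molecules of the two sides at PBE0-D3(BJ)/def2-TZVP//B3LYP-D3(BJ)/def2-SVP in the gas phase.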